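Which bonds change in the step `C[C:8](=O)[O:6]/[C:2](C)=[CH:1]\[C:7](c1ccccc1)=[O:9]>>C[C:8](=O)[O:9]/[C:7](c1ccccc1)=[CH:1]\[C:2](C)=[O:6]`, and what barrier does it have?

The reactant carries an acetyl group on O6, and O6 sits on C2, which also bears a methyl group. C2 is double-bonded to C1, a carbon with one hydrogen, and C1 is joined to C7, which bears a phenyl group and a double bond to O9. As drawn, O6 and C7 stand on the same side of the C1-C2 double bond. As drawn, from left to right, this step is a 1,5-shift of an acyl group between the two oxygens of an enol ester of a 1,3-dicarbonyl compound.

The chain between the two oxygens runs O6, C2, C1, C7, O9, and the acetyl carbon C8 is bonded to its first member. C8 also holds a methyl group and a doubly bonded oxygen of its own, and neither of these bonds is among those that change. O9-C8 forms and O6-C8 breaks, so the acetyl group passes from one end of the chain to the other. Along the chain, the bond orders change in turn. C7-C1 rises to a double bond, and C2-O6 rises to a double bond. O9-C7 drops to a single bond, and C1-C2 drops to a single bond. No hydrogen moves, and the phenyl group on C7 and the methyl group on C2 stay where they are. The product `C[C:2](=[O:6])/[CH:1]=[C:7](\[O:9][C:8](C)=O)c1ccccc1` is new in these respects: O9 now bears the acetyl group and is singly bonded to C7, C7 is double-bonded to C1, and C2 carries O6 as a doubly bonded oxygen.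

Geometries from B3LYP-D3(BJ)/def2-SVP; on them electronic energies in the gas phase, barriers from the reactant at its lowest located minimum. This step's barrier reads 15.7 kcal/mol at M06-2X/def2-TZVP and 13.6 kcal/mol at ωB97M-V/def2-TZVP, a move by -2.1 kcal/mol. That move has a median of -2.1 kcal/mol in its class (160 steps computed alike) and runs from -2.6 kcal/mol to -1.7 kcal/mol in eight of ten: this step lies inside that span. For a next step of this class computed alike: add the class's median to the barrier at M06-2X/def2-TZVP and allow for 0.5 kcal/mol: so near the sum came to the barrier at ωB97M-V/def2-TZVP in eight of ten or more of these steps. On this step itself 15.7 kcal/mol with the median added gives 13.6 kcal/mol, 0.0 kcal/mol from the 13.6 kcal/mol at ωB97M-V/def2-TZVP: within that allowance.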